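`CC(C)(C)[C:2]1=[CH:3][CH:9]=[CH:7][CH2:8][S:5]1`

What does this ring become when S5 parts from its saturated carbon, and what barrier does the step carry? A tert-butyl group sits on C2, one ring neighbour of S5, and the other neighbour, C8, is a methylene carbon with two hydrogens. The reaction as drawn is `CC(C)(C)[C:2]1=[CH:3][CH:9]=[CH:7][CH2:8][S:5]1>>CC(C)(C)[C:2](/[CH:3]=[CH:9]\[CH:7]=[CH2:8])=[S:5]`. The step drawn here, read from left to right, is a six-electron ring opening of a 2H-thiopyran, in which the bond from sulfur to the saturated ring carbon breaks, to an open-chain thiocarbonyl compound with a cis middle double bond. The reactant has a six-membered ring made up of S5, C2, C3, C9, C7 and C8, with double bonds between C2 and C3 and between C7 and C9; C3, C9 and C7 each carry one hydrogen. S5-C8 breaks. S5-C2 rises to a double bond, C3-C2 drops to a single bond, C9-C3 rises to a double bond, C7-C9 drops to a single bond, and C8-C7 rises to a double bond. In the open chain that results, S5 is a terminal atom bonded to C2 alone, and C8 is a methylene end. Gas phase, electronic energies, barriers from the reactant at its lowest located minimum; the geometries come from B3LYP-D3(BJ)/def2-SVP. From M06-2X/def2-TZVP to ωB97M-V/def2-TZVP this step's barrier goes from 34.9 kcal/mol to 35.6 kcal/mol: by +0.7 kcal/mol. The median move among 290 steps of its class computed alike is +1.2 kcal/mol; between +0.8 kcal/mol and +1.4 kcal/mol fall eight of ten moves: this step lies under the lower end of that span. The class's median added to the barrier at M06-2X/def2-TZVP estimates the barrier at ωB97M-V/def2-TZVP for a next step computed alike, 0.4 kcal/mol being the allowance: eight of ten or more of the steps counted came within the allowance. Left as they are, this step's two barriers are 0.7 kcal/mol apart; the median puts the sum at 36.1 kcal/mol, a distance of 0.5 kcal/mol: outside the allowance. This step belongs to the 290 steps counted.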